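Look first at what sits on the atoms that react. In the six-membered ring of `COC(=O)C[c:6]1[n:1][n:7][cH:3][n:10][n:4]1`, C6 carries a methylene group that leads on to a methyl ester, and C3 carries a hydrogen. Each of these two carbons is flanked by two ring nitrogens: N1 and N4 beside C6, N7 and N10 beside C3. In `[CH:5]#[C:9]OC`, C9 bears the methoxy group through its oxygen, and C5, the other end of the triple bond, bears a hydrogen. The reaction as drawn is `COC(=O)C[c:6]1[n:1][n:7][cH:3][n:10][n:4]1.CO[C:9]#[CH:5]>>COC(=O)C[C@:6]12[N:1]=[N:7][C@H:3]([N:10]=[N:4]1)[C:9](OC)=[CH:5]2`.

Two bonds form, C6-C5 and C3-C9. C5-C9 drops to a double bond, while N1-N7 and N4-N10 each rise to a double bond.

The step drawn here, read from left to right, is a Diels-Alder reaction of an azine with an alkyne.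

The forecaster reasoned that the four ring nitrogens would pull density from C3 and C6. The methoxy group should push density through the triple bond onto C5, and that carbon should be the nucleophilic end. The forecaster concluded that C6-C5 would run ahead of C3-C9. The forecaster mistakenly thought that C9 would have to give up its oxygen conjugation, which it keeps in the enol ether product, and so expected C3-C9 to lag. The forecaster assumed that no stable zwitterion would offer a place to pause, so the path should run in a single stage with both bonds moving. The forecaster judged the ring moderately activated and the alkyne a good partner, though the alkyne would pay a distortion cost. The partners should be well matched, so the transition state should be central.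

From here on, unless the sentence names something else, read every energy as electronic energy at B3LYP-D3(BJ)/def2-SVP in the gas phase and every barrier as measured from the complex of the two partners. The charges are IAO charges and the bond orders are of Wiberg's kind, in the IAO basis.

What do the pairs C6 and C5, C3 and C9 show along the path? 26% into the stretch of the path in which the bonds change, the electronic energy at B3LYP-D3(BJ)/def2-SVP in the gas phase stands at 17.0 kcal/mol above the complex of the two partners; C6-C5 is 2.38 Å long (bond order 0.15), C3-C9 is 2.34 Å long (0.15).

Where does the transition state lie? The transition state is reached at 41% of the stretch of the path in which the bonds change. At the transition state, C3-C9 and C6-C5 are about equally far along. As to its place, the blind forecast that the transition state would be central does not hold: at the transition state the two forming bonds stand, on average, at 29% of their change in bond order; under 40% counts as early and over 60% as late, so it is early; the per cent of the stretch measures something else, the place on the way.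

How high is that saddle point? The calculation finds a 20.9 kcal/mol barrier above the complex of the two partners, in electronic energy at ωB97M-V/def2-TZVP//B3LYP-D3(BJ)/def2-SVP in the gas phase. On the path's own profile the climb comes out as a 19.3 kcal/mol barrier above the complex of the two partners, in electronic energy at B3LYP-D3(BJ)/def2-SVP in the gas phase. The blind forecast of 18.0 kcal/mol for the barrier in electronic energy above the complex of the two partners at B3LYP-D3(BJ)/def2-SVP in the gas phase was 1.3 kcal/mol too low, which counts as a hit.

Do the two bonds change together or one after the other? C6-C5 reaches half of its change at 56% of the stretch of the path in which the bonds change, and C3-C9 reaches half of its change at 55% of that stretch. On the sequence, the blind forecast that C6-C5 would change before C3-C9 along the path stays open: the calculation does not settle it. The forecast that the path would run in one stage holds: along the path the bonds change in one stage.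

C6-C5 and C3-C9 are the bonds to read once more. 50% into the stretch of the path in which the bonds change, the electronic energy at B3LYP-D3(BJ)/def2-SVP in the gas phase stands at 17.8 kcal/mol above the complex of the two partners; C6-C5 is 2.14 Å long (bond order 0.42), C3-C9 is 2.05 Å long (0.43). The path goes on beyond the point at 50% of that stretch: the energy there is still 58.5 kcal/mol above the minimum at the product end of the path. For the step, the calculation gives a reaction energy that comes to -40.7 kcal/mol between the minima at the two ends of the path, in electronic energy at B3LYP-D3(BJ)/def2-SVP in the gas phase.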